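Start with what is drawn. The triazine `[cH:6]1[cH:8][n:5][n:3][cH:1][n:4]1` is a six-membered ring with three nitrogens. Its two reacting carbons, C1 and C8, carry one hydrogen each and stand opposite each other in the ring, with N3 and N5 on one side between them and N4 and C6 on the other. C1 sits between two nitrogens, N3 and N4. C8 has one nitrogen neighbour, N5, and one carbon neighbour, C6. N3 and N5 are bonded to each other, while N4 stands apart from them.

The other molecule, `[CH2:11]=[CH:9]C(=O)N(C)C`, has a dimethylamide group on C9, and C11 is the methylene end of its double bond. Two bonds form, C8-C11 and C1-C9, so the methylene end goes to C8 and the carbon with the amide group goes to C1. The dimethylamide group stays on C9, and no bond inside it changes.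

In the product, `CN(C)C(=O)[C@@H:9]1[CH2:11][C@@H:8]2[CH:6]=[N:4][C@H:1]1[N:3]=[N:5]2`, C1 and C8 each hold four single bonds, one of them to hydrogen, and three bridges of two atoms each join them: N3 and N5, C6 and N4, C9 and C11. N5-N3 and C6-N4 each rise to a double bond. C8-N5, N3-C1, C6-C8, C1-N4 and C11-C9 each drop to a single bond.

That leaves three open questions. Where on the path does the transition state lie, how high is it, and do the two new bonds change together or one after the other?

For the bonds, bond orders are Wiberg bond orders in the IAO basis and charges are IAO charges. For the energies, barriers are counted from the complex of the two partners; unless something else is named they are given in electronic energy, in the gas phase, at B3LYP-D3(BJ)/def2-SVP.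

Now follow the reaction along its path. At the top of the climb, the gaps to check are those between C8 and C11 and between C1 and C9. At 54% of the stretch of the path in which the bonds change the electronic energy at B3LYP-D3(BJ)/def2-SVP in the gas phase is 22.0 kcal/mol above the complex of the two partners, with C8-C11 at 2.05 Å (bond order 0.45), C1-C9 at 2.20 Å (0.36).

As for where the transition state sits, the transition state lies at 54% of the stretch of the path in which the bonds change, and judged by how far the bond changes have come, the transition state is central. For the height of the climb, the calculation gives a barrier of 22.0 kcal/mol in electronic energy above the complex of the two partners at B3LYP-D3(BJ)/def2-SVP in the gas phase, next to a barrier of 23.6 kcal/mol in electronic energy above the complex of the two partners at ωB97M-V/def2-TZVP//B3LYP-D3(BJ)/def2-SVP in the gas phase.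

The timing of the two new bonds comes next: C8-C11 is half changed at 56% of the stretch of the path in which the bonds change, and C1-C9 is half changed at 62% of that stretch. As for the form of the whole path, the path runs in one stage.

Then on to the product end of the stretch, and a look at the same two bonds there. At 99% of the stretch of the path in which the bonds change the electronic energy at B3LYP-D3(BJ)/def2-SVP in the gas phase is 2.8 kcal/mol below the complex of the two partners, with C8-C11 at 1.60 Å (bond order 0.92), C1-C9 at 1.72 Å (0.85).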